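What has to happen to the bonds between the labelled atoms in the step `C[SiH:7](C)[C@H:9]1[CH:4]=[CH:2][CH:8]=[C:3]1C=O>>C[SiH:7](C)[C@@H:4]1[CH:9]=[C:3](C=O)[CH:8]=[CH:2]1`, and what does each reacting atom bear on either side of the arrow? Si7-C4 has to be made and Si7-C9 has to be broken. As drawn, from left to right, this step is a [1,5]-sigmatropic shift of a silyl group around a cyclopentadiene ring. The reactant has a ring of five carbons, running C9, C4, C2, C8, C3 and closing back on C9. C9 is its one saturated ring carbon and a stereocentre as drawn: it bears one hydrogen and, through Si7, the dimethylsilyl group. Si7 itself holds two methyl groups and one hydrogen on both sides of the arrow. The ring's two double bonds join C4 to C2 and C8 to C3. C4, C2 and C8 each bear one hydrogen. C3 bears the formyl group and stands next to C9 on one side of the ring; C4 stands next to C9 on the other. Si7 passes from C9 to C4, two directly bonded ring carbons, and the ring bond joining them is single on both sides. Around the ring, C9-C3 rises to a double bond and C2-C8 rises to a double bond, and C4-C2 drops to a single bond and C8-C3 drops to a single bond. New in the product is a saturated ring carbon at C4, a stereocentre as drawn, bearing Si7 and one hydrogen; C9 is now a ring alkene carbon with one hydrogen, double-bonded to C3, which still carries the formyl group.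
Geometries from B3LYP-D3(BJ)/def2-SVP; on them electronic energies in the gas phase, barriers from the reactant at its lowest located minimum. At M06-2X/def2-TZVP this step's barrier is 11.7 kcal/mol, at ωB97M-V/def2-TZVP 12.7 kcal/mol: a move by +1.0 kcal/mol. The class's own record, 212 steps computed alike: a median move of +1.0 kcal/mol, eight of ten from +0.7 kcal/mol to +1.1 kcal/mol: this step lies inside that span. Add the class's median to a barrier at M06-2X/def2-TZVP: in eight of ten or more of these steps the sum lay within 0.3 kcal/mol of the barrier at ωB97M-V/def2-TZVP; on a next step of the class allow for as much. Tried on this step: 12.7 kcal/mol expected, 12.7 kcal/mol found at ωB97M-V/def2-TZVP: off by 0.0 kcal/mol, inside the allowance.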